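In `COC(=O)[c:3]1oc(=O)[cH:2][cH:6][cH:9]1.CO[C:8]#[CH:7]>>COC(=O)[C@@:3]12OC(=O)[C@@H:2]([CH:6]=[CH:9]1)[CH:7]=[C:8]2OC`, C3 of the six-membered pyrone ring carries the ester group and is bonded to the ring oxygen, C2 stands next to the lactone carbonyl, C8 of the alkyne carries the methoxy group, and C7 carries a hydrogen. The step drawn here, read from left to right, is a Diels-Alder reaction of a 2-pyrone with an alkyne. Two bonds form, C2-C7 and C3-C8. C6-C9 rises to a double bond, C2-C6 and C9-C3 drop to single bonds, and the triple bond C7-C8 becomes a double bond. The ring oxygen and the lactone carbonyl end up as a bridge joining C3 and C2.

The forecaster reasoned that the lactone and the ester group made the pyrone electron-poor. The forecaster reasoned that the methoxy oxygen made the alkyne electron-rich. The forecaster thought that this matched polarity should ease the climb. The forecaster argued that some delocalization of the pyrone must still be given up and that the stiff alkyne terminus should resist. For the reaction energy, the forecaster reasoned that turning two pi bonds into two sigma bonds should pay strongly. The forecaster judged that the lost ring delocalization and the new bridged skeleton should cost part of that gain. It expected a clearly favourable step on balance.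

For the energies, what follows is electronic energy at ωB97M-V/def2-TZVP on geometries from B3LYP-D3(BJ)/def2-SVP in the gas phase wherever nothing else is named, with each barrier counted from the separated molecules. For this saddle point the calculation finds a barrier of 21.3 kcal/mol in electronic energy above the separated molecules at ωB97M-V/def2-TZVP//B3LYP-D3(BJ)/def2-SVP in the gas phase. On the height of this climb, the blind forecast of 22.0 kcal/mol for the barrier in electronic energy above the separated molecules at ωB97M-V/def2-TZVP//B3LYP-D3(BJ)/def2-SVP in the gas phase came out 0.7 kcal/mol too high, which counts as a hit.

Other kinds of energy can be placed on the same saddle point. Zero-point energy comes first, with a barrier of 21.9 kcal/mol in electronic energy with zero-point energy above the separated molecules at ωB97M-V/def2-TZVP//B3LYP-D3(BJ)/def2-SVP in the gas phase. Enthalpy comes next, with a barrier of 21.4 kcal/mol in enthalpy above the separated molecules at ωB97M-V/def2-TZVP//B3LYP-D3(BJ)/def2-SVP in the gas phase. The quantity that enters the rate constant in transition state theory is the thermal height of the saddle point, with the motions of the molecules counted in. The first free-energy figure is a barrier of 34.8 kcal/mol in free energy (harmonic, 1 atm) above the separated molecules at ωB97M-V/def2-TZVP//B3LYP-D3(BJ)/def2-SVP in the gas phase. A new treatment of the low modes brings a barrier of 35.3 kcal/mol in free energy (low modes after Grimme, 1 atm) above the separated molecules at ωB97M-V/def2-TZVP//B3LYP-D3(BJ)/def2-SVP in the gas phase. A new standard state brings a barrier of 32.9 kcal/mol in free energy (harmonic, 1 M) above the separated molecules at ωB97M-V/def2-TZVP//B3LYP-D3(BJ)/def2-SVP in the gas phase. Both choices at once bring a barrier of 33.4 kcal/mol in free energy (low modes after Grimme, 1 M) above the separated molecules at ωB97M-V/def2-TZVP//B3LYP-D3(BJ)/def2-SVP in the gas phase.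

The next variation is the level of theory on fixed structures. Keeping the structures of the saddle point and of the minima on both sides as B3LYP-D3(BJ)/def2-SVP gave them, the barrier in electronic energy above the separated molecules in the gas phase is 17.4 kcal/mol at B3LYP-D3(BJ)/def2-SVP, 20.1 kcal/mol at M06-2X/6-311+G(d,p), 18.8 kcal/mol at M06-2X/6-31G(d), 15.1 kcal/mol at PBE0-D3(BJ)/def2-SVP and 21.3 kcal/mol at ωB97M-V/def2-TZVP. For the first comparison, in electronic energy in the gas phase, the change from B3LYP-D3(BJ)/def2-SVP to M06-2X/6-311+G(d,p)//B3LYP-D3(BJ)/def2-SVP raises the barrier, counted from the separated molecules, by 2.7 kcal/mol. For the second, in electronic energy in the gas phase, the change from B3LYP-D3(BJ)/def2-SVP to M06-2X/6-31G(d)//B3LYP-D3(BJ)/def2-SVP raises the barrier, counted from the separated molecules, by 1.4 kcal/mol. For the third, in electronic energy in the gas phase, the change from B3LYP-D3(BJ)/def2-SVP to PBE0-D3(BJ)/def2-SVP//B3LYP-D3(BJ)/def2-SVP lowers the barrier, counted from the separated molecules, by 2.3 kcal/mol.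

Continuum media come last. For acetonitrile, going from the gas phase to a conductor-like polarizable continuum model of acetonitrile at B3LYP-D3(BJ)/def2-SVP, in electronic energy, raises the barrier, counted from the separated molecules, by 1.2 kcal/mol, and going from the gas phase to the SMD (solvation model based on density) continuum model of acetonitrile at B3LYP-D3(BJ)/def2-SVP, in electronic energy, moves the barrier, counted from the separated molecules, by 0.6 kcal/mol, which counts as about the same. For toluene, going from the gas phase to a conductor-like polarizable continuum model of toluene at B3LYP-D3(BJ)/def2-SVP, in electronic energy, moves the barrier, counted from the separated molecules, by 0.7 kcal/mol, which counts as about the same, and going from the gas phase to the SMD (solvation model based on density) continuum model of toluene at B3LYP-D3(BJ)/def2-SVP, in electronic energy, moves the barrier, counted from the separated molecules, by 0.3 kcal/mol, which counts as about the same.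

What remains is where the step leads. The step has a reaction energy of -47.3 kcal/mol in electronic energy between the separate, relaxed molecules of the two sides at ωB97M-V/def2-TZVP//B3LYP-D3(BJ)/def2-SVP in the gas phase. The blind forecast of -30.0 kcal/mol for the reaction energy in electronic energy between the separate, relaxed molecules of the two sides at ωB97M-V/def2-TZVP//B3LYP-D3(BJ)/def2-SVP in the gas phase came out 17.3 kcal/mol too high. The path has a reaction energy of -40.2 kcal/mol in electronic energy between the minima at the two ends of the path at ωB97M-V/def2-TZVP//B3LYP-D3(BJ)/def2-SVP in the gas phase. The same path also has a reaction energy of -33.8 kcal/mol in electronic energy between the minima at the two ends of the path at B3LYP-D3(BJ)/def2-SVP in the gas phase.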